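Notes to self on the ring closure between `CC(=O)/[CH:7]=[N+:8](/C)[O-:3]` and `O=[N+]([O-])[CH:4]=[CH2:9]`, giving `CC(=O)[C@H:7]1[N:8](C)[O:3][CH2:9][C@@H:4]1[N+](=O)[O-]`.

Bond bookkeeping, read straight off the drawings. C7-C4 forms. O3-C9 forms. C7-N8 drops to a single bond, and C4-C9 drops to a single bond as well. N8-O3 is drawn single on both sides, so I give it nothing further here. C7 carries the acetyl group and N8 carries a methyl group; O3 holds the formal negative charge and N8 the formal positive one. On the alkene, C4 is the carbon with the nitro group and C9 is the methylene end. In the product the acetyl-bearing carbon and the nitro-bearing carbon are ring neighbours, and the oxygen is bonded to the methylene carbon. The product ring has five members. At the transition state the reacting atoms form a ring of five atoms too, and its shape is endo, with the acetyl carbonyl group s-trans to the C7-N8 double bond.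

Questions to carry along the path. How does the path run, in one go or with a pause somewhere? Where on it does the transition state lie? How far along is each new bond when it reaches the midpoint of its own change? How high is the barrier?

Conventions, once, then never again: the level is B3LYP-D3(BJ)/def2-SVP in the gas phase and the energies are given in electronic energy, unless something else is named; a barrier is counted from the complex of the two partners. Also, charges are IAO charges and bond orders are Wiberg bond orders in the IAO basis.

Start at the reactant end, and look at the two gaps that have to close, carbon to carbon and oxygen to carbon. 1% into the stretch of the path in which the bonds change, the electronic energy at B3LYP-D3(BJ)/def2-SVP in the gas phase stands at 2.2 kcal/mol above the complex of the two partners; C7-C4 is 2.82 Å long (bond order 0.04), O3-C9 is 2.42 Å long (0.10).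

Now the overall course. In the calculation, along the path the bonds change in one stage.

Next thing to locate is the top of the profile. On this path, the transition state comes at 52% of the stretch of the path in which the bonds change. As for its character, judged by how far the bond changes have come, the transition state is central.

What do the two gaps look like right at that spot? 52% into the stretch of the path in which the bonds change, the electronic energy at B3LYP-D3(BJ)/def2-SVP in the gas phase stands at 12.3 kcal/mol above the complex of the two partners; C7-C4 is 2.24 Å long (bond order 0.33), O3-C9 is 1.87 Å long (0.51).

Then the midpoint of each new bond, taken one bond at a time. For the carbon-carbon bond, C7-C4 is half changed at 65% of the stretch of the path in which the bonds change. For the oxygen-carbon bond, O3-C9 is half changed at 51% of that stretch.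

The height, then. The path's own level yields a 12.3 kcal/mol barrier in electronic energy above the complex of the two partners at B3LYP-D3(BJ)/def2-SVP in the gas phase. A single-point energy on the same geometries returns a 13.9 kcal/mol barrier in electronic energy above the complex of the two partners at ωB97M-V/def2-TZVP//B3LYP-D3(BJ)/def2-SVP in the gas phase.

Last stop is the product end. Things to check there are the same two contacts, now as ring bonds, and where the energy stands. 96% into the stretch of the path in which the bonds change, the electronic energy at B3LYP-D3(BJ)/def2-SVP in the gas phase stands at 10.8 kcal/mol below the complex of the two partners; C7-C4 is 1.67 Å long (bond order 0.86), O3-C9 is 1.47 Å long (0.92).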